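`C[C:6]([CH3:4])=[C:9](C)[CH-:2][N+:10]#[C:1]c1cccc(C#N)c1>>C[C:6](=[CH2:4])/[C:9](C)=[CH:2]\[N:10]=[CH:1]\c1cccc(C#N)c1`

`C[C:6]([CH3:4])=[C:9](C)[CH-:2][N+:10]#[C:1]C#N>>C[C:6](=[CH2:4])/[C:9](C)=[CH:2]\[N:10]=[CH:1]\C#N`

Read from left to right, both reactions drawn here are of one class: each is a [1,6] shift of hydrogen from a methyl group, cis to the dipole on the far carbon of the vinyl group, to the nitrile carbon of a C-vinyl nitrile ylide, giving a 2-azatriene.

The single change between the two structures is the group on C1: a 3-cyanophenyl ring in the 3-cyanophenyl member, a cyano group in the cyano member. C1 is one of the reacting atoms, the one that takes up H4, so in both members the changed group sits directly on an atom that gains a bond. In the 3-cyanophenyl member a ring carbon is attached to C1, and the ring carries its own cyano group meta to that attachment. In the cyano member the cyano carbon is attached to C1.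

Everything else is common to both reactants. Each is a nitrile ylide, drawn with a formal minus on C2 and a formal plus on N10, and N10 stands between C2 and C1. C2 carries one hydrogen and is joined to C9. C9 bears a methyl group and is double-bonded to C6, and C6 bears two methyl groups, one of which is C4 with H4 on it.

In both reactions the H4-C1 bond forms and the H4-C4 bond breaks. C4-C6 rises to a double bond, C9-C2 rises to a double bond, and C6-C9 drops to a single bond. The triple bond to the nitrile carbon is drawn as a double bond in the products. Each product is an uncharged azatriene, with H4 and the changed group both on C1.

Electronic energy and the level B3LYP-D3(BJ)/def2-SVP apply to every barrier here; gaps of 1.0 kcal/mol or less are left uncalled; both media use one set of geometries, optimised in the gas phase; the zero of both barriers is the reactant at its lowest located minimum.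

In the gas phase one finds a barrier of 11.6 kcal/mol for the 3-cyanophenyl member and of 13.9 kcal/mol for the cyano member, a gap of 2.3 kcal/mol with the 3-cyanophenyl member as the lower.

The barriers in a conductor-like polarizable continuum model of toluene are 12.2 kcal/mol for the 3-cyanophenyl member and 14.7 kcal/mol for the cyano member, a gap of 2.5 kcal/mol with the 3-cyanophenyl member as the lower.

With the change of medium the 3-cyanophenyl member's barrier moves by +0.6 kcal/mol and the cyano member's by +0.8 kcal/mol; the cyano member's barrier less the 3-cyanophenyl member's makes a gap of +2.3 kcal/mol before the change and of +2.5 kcal/mol after, a move of 0.2 kcal/mol.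

With 123 pairs of 113 reactions of this class counted, by size, the median move is 0.6 kcal/mol for a barrier and 0.1 kcal/mol for a gap, and eight gaps of ten move by 0.3 kcal/mol or less; where the gap is called in the gas phase, in 40 pairs, the order holds in the conductor-like model of toluene in 35, turns in none and is too close to call in 5; this pair is one of those counted.

As for a further pair of this class, the gap in the conductor-like model of toluene is estimated as the gap in the gas phase, plus or minus 0.3 kcal/mol in eight cases of ten; against a gap's 0.1 kcal/mol, a barrier's own median move is 0.6 kcal/mol: twice as much or more; the 0.3 kcal/mol comes from the spread of the gaps' moves and says nothing of the error of the continuum model.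

Worked on this pair: a move of 0.2 kcal/mol, within the allowance of 0.3 kcal/mol; the order of the two holds, with the 3-cyanophenyl member the lower in the gas phase as in the conductor-like model of toluene.

How often such an estimate holds was counted on some computed cases of the class; for further cases it may hold less often.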